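In `CC(C)C[S:5][O:3][CH2:8][C:4]#[CH:2]>>CC(C)C[S@:5]([CH:2]=[C:4]=[CH2:8])=[O:3]`, the bond to be made is C2-S5 and the bond to be broken is C8-O3. As drawn, from left to right, this step is a [2,3]-sigmatropic rearrangement of a propargylic sulfenate to an allenyl sulfoxide. The reactant is an open chain with no ring as drawn and no formal charge. An isobutyl group is joined through its methylene carbon to S5, S5 carries a single bond to O3, and O3 carries a single bond to the methylene carbon C8. C8 bears two hydrogens and is attached to C4, and C4 is joined by a triple bond to C2, the terminal alkyne carbon, which bears one hydrogen. The reacting atoms thus run along the chain S5, O3, C8, C4, C2, and the new bond joins the two ends of that chain. At the saddle point these reacting atoms form a ring of five atoms. C8-O3 is lost, which leaves O3 bound to sulfur alone, and O3-S5 rises to a double bond. Among the carbons, C4-C8 rises to a double bond, and C2-C4 goes from a triple to a double bond. The isobutyl group stays on S5, and every hydrogen stays on its carbon: one on C2, two on C8. New in the product is an allene unit, C2, C4 and C8, bound to sulfur through C2 and ending in the methylene carbon C8. S5 now bears the isobutyl group, the doubly bonded O3 and C2, and it is drawn as a stereocentre of defined configuration. On geometries from B3LYP-D3(BJ)/def2-SVP throughout: electronic energies in the gas phase, with barriers from the reactant at its lowest located minimum. -5.4 kcal/mol: by so much this step's barrier moves from B3LYP-D3(BJ)/def2-SVP, 21.7 kcal/mol, to B3LYP-D3(BJ)/def2-TZVP, 16.3 kcal/mol. The 65 steps of its class computed alike show -5.2 kcal/mol in the median for that change, eight of ten between -6.0 kcal/mol and -4.3 kcal/mol: this step lies inside that span. For a next step of this class computed alike: add the class's median to the barrier at B3LYP-D3(BJ)/def2-SVP and allow for 0.9 kcal/mol: in eight of ten or more of these steps the sum lay that near the barrier at B3LYP-D3(BJ)/def2-TZVP. For this step too the sum came within the allowance: 16.5 kcal/mol, 0.2 kcal/mol from its barrier at B3LYP-D3(BJ)/def2-TZVP; with nothing added the two barriers lie 5.4 kcal/mol apart; this step is itself among the 65 steps counted.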